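Which groups sit on the reacting atoms of `C[C:7]1=[CH:8][C:6](=O)[C@H:9]1c1ccco1>>C/[C:7]([CH:8]=[C:6]=O)=[CH:9]\c1ccco1`? The left side is a four-membered carbon ring, and C6, C8, C7 and C9 stand around it in that order. C6 is the carbonyl carbon and keeps its oxygen on both sides of the arrow. C8 carries one hydrogen. C7 carries the methyl group. C9 carries one hydrogen and the furan ring, joined through the furan carbon next to the furan oxygen; it is the stereocentre of the reactant and the one ring atom with four single bonds.

Which bond of that ring goes? C6-C9 breaks. That bond joins the carbonyl carbon to the carbon that bears the furan ring, so the ring opens into a chain of four carbons, running C9, C7, C8, C6. No bond forms in this step.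

What happens to the bonds that remain in the chain? C7-C9 rises to a double bond. C6-C8 rises to a double bond. C8-C7 drops to a single bond.

What does the right side look like, then? C6 now carries two double bonds, one to C8 and one to its oxygen. The right side is a ketene joined to an alkene. As drawn, the methyl group on C7 and the furan ring on C9 stand cis across the new double bond. Every hydrogen stays on its carbon, and the methyl group and the furan ring are drawn the same on both sides.

How high is the saddle point between these two structures? Each number in a solvent rests on single points at the gas-phase geometries, in electronic energy at B3LYP-D3(BJ)/def2-SVP, and is set against the gas phase; the barrier is counted from the minimum at the reactant end of the path; up to 0.5 kcal/mol counts as about the same. In the calculation, this ring opening has a barrier of 19.1 kcal/mol in the gas phase. The conductor-like model raises the barrier by 2.1 kcal/mol in acetonitrile and raises it by 1.1 kcal/mol in toluene. SMD raises the barrier by 2.3 kcal/mol in acetonitrile and raises it by 1.5 kcal/mol in toluene. For each solvent the two continuum models, the conductor-like one and SMD, give barriers within 0.5 kcal/mol of each other.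

Charges are IAO charges. The labelled atoms are C6, C7, C8 and C9, the carbons of the drawn ring, and at them C6-C9 breaks and C6-C8, C7-C9 and C8-C7 change their bond order. The labelled atoms bear 0.16 e more charge, whatever its sign, at the transition state than at the reactant end of the path. Of every 100 steps computed alike whose labelled atoms bear over 0.10 e more charge, signs aside, at the transition state, acetonitrile in the conductor-like model lowers the barrier in 64, leaves it about the same in 21 and raises it in 15: this step is one of the 15 with the higher barrier; in SMD acetonitrile raises this step's barrier.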